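The ring in which the bonds change holds four atoms at the saddle point of `C=[N:1][CH2:8][O:9][C:6](=C)NC>>[O:9]=[CH2:8].C=[N:1][C:6](=C)NC`: N1, C8, O9 and C6. In the reactant, C8 is a methylene carbon linking N1 to O9. N1 also carries a double bond to a terminal methylene carbon, and O9 is joined to C6, which bears a second terminal methylene carbon through a double bond and also a methylamino group. Reading across the arrow, C6-N1 forms, C6-O9 breaks, C8-N1 breaks and C8-O9 rises to a double bond. Each of these four bonds is an edge of the ring at the saddle point. O9 starts with two single bonds, to C8 and C6, and ends with a double bond to C8 alone. N1 starts bonded to C8 and ends bonded to C6. The unit of C8 and O9 departs as `C=O`, and the remaining atoms make up `C=[N:1][C:6](=C)NC`, with the methylamino group still on C6.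

How high is the saddle point above the reactant minimum, and what energy separates the two ends of the path? How far do these two numbers differ from one level of theory to another? The saddle point and the minima on both sides were optimised at B3LYP-D3(BJ)/def2-SVP, and each further level is a single point on those structures. Unless something else is named, an energy here is an electronic energy at B3LYP-D3(BJ)/def2-SVP in the gas phase, and a barrier is counted from the minimum at the reactant end of the path. For this exchange within the ring, the calculation starts from a 58.1 kcal/mol barrier in electronic energy above the minimum at the reactant end of the path at B3LYP-D3(BJ)/def2-SVP in the gas phase. The step as a whole carries a reaction energy in electronic energy between the minima at the two ends of the path at B3LYP-D3(BJ)/def2-SVP in the gas phase that comes to 7.2 kcal/mol.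

Three further levels remain, one single point each. The first single point comes out with a 59.2 kcal/mol barrier in electronic energy above the minimum at the reactant end of the path at B3LYP/def2-SVP//B3LYP-D3(BJ)/def2-SVP in the gas phase. Alongside it stands a reaction energy in electronic energy between the minima at the two ends of the path at B3LYP/def2-SVP//B3LYP-D3(BJ)/def2-SVP in the gas phase that comes to 8.1 kcal/mol. In electronic energy in the gas phase, the change from B3LYP-D3(BJ)/def2-SVP to B3LYP/def2-SVP//B3LYP-D3(BJ)/def2-SVP raises the barrier, counted from the minimum at the reactant end of the path, by 1.2 kcal/mol.

The second single point assigns the step a 60.6 kcal/mol barrier in electronic energy above the minimum at the reactant end of the path at M06-2X/def2-TZVP//B3LYP-D3(BJ)/def2-SVP in the gas phase. The same calculation returns a reaction energy in electronic energy between the minima at the two ends of the path at M06-2X/def2-TZVP//B3LYP-D3(BJ)/def2-SVP in the gas phase that comes to 10.9 kcal/mol. As for the size of the shift, in electronic energy in the gas phase, the change from B3LYP-D3(BJ)/def2-SVP to M06-2X/def2-TZVP//B3LYP-D3(BJ)/def2-SVP raises the barrier, counted from the minimum at the reactant end of the path, by 2.5 kcal/mol.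

The third single point yields a 58.7 kcal/mol barrier in electronic energy above the minimum at the reactant end of the path at ωB97M-V/def2-TZVP//B3LYP-D3(BJ)/def2-SVP in the gas phase. Its companion for the two ends of the path is a reaction energy in electronic energy between the minima at the two ends of the path at ωB97M-V/def2-TZVP//B3LYP-D3(BJ)/def2-SVP in the gas phase that comes to 9.5 kcal/mol. In electronic energy in the gas phase, the change from B3LYP-D3(BJ)/def2-SVP to ωB97M-V/def2-TZVP//B3LYP-D3(BJ)/def2-SVP moves the barrier, counted from the minimum at the reactant end of the path, by 0.6 kcal/mol, which counts as about the same.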